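In `C/[CH:2]=[CH:7]\N[CH:9]=[C:8]=O>>C[C@@H:2]1[C:8](=O)[C@@H:9]2N[C@@H:7]21` a methyl group sits on C2 at one end of the alkene and an amine nitrogen sits on C7 at the other end, and the same nitrogen is also bonded to C9 of a ketene. What changes in this step is this: two carbon-carbon bonds form and two carbon-carbon double bonds become single bonds; the class of this step holds steps that start from one molecule, taken from a public data set and computed anew, that share one pattern of such changes with it. For the class it counts which bonds change and which of them share an atom, nothing else in the molecule; no member has more than 9 non-hydrogen atoms. The chain carries one hydrogen on each of C2, C7 and C9 and one on the nitrogen; the methyl group and the nitrogen are drawn cis across C7-C2, and C8 holds the ketene oxygen. In this step C9-C7 forms between the two carbons attached to the nitrogen, and C2-C8 forms between the carbon with the methyl group and the carbon with the oxygen. C9-C8 drops to a single bond, and C7-C2 drops to a single bond. The product `C[C@@H:2]1[C:8](=O)[C@@H:9]2N[C@H:7]12` has a four-membered carbocycle of C2, C8, C9 and C7 that shares one edge with a three-membered ring of C7, C9 and the nitrogen. C8 is now a ketone carbon, and C2, C7 and C9 are each drawn as a stereocentre. Counted from the minimum at the reactant end of the path: electronic energies, gas phase, geometries from B3LYP-D3(BJ)/def2-SVP throughout. This step's barrier reads 32.7 kcal/mol at B3LYP/def2-SVP and 31.2 kcal/mol at B3LYP-D3(BJ)/def2-SVP, a move by -1.5 kcal/mol. In its class, 53 steps computed alike, the same change comes to -0.3 kcal/mol in the median and to between -1.6 kcal/mol and +0.1 kcal/mol in eight of ten: this step lies inside that span. In the median the class hardly moves, by -0.3 kcal/mol: what matters is the allowance; what carries over to a next step computed alike is the barrier at B3LYP/def2-SVP plus the class's median, with an allowance of 1.3 kcal/mol, as an estimate of the barrier at B3LYP-D3(BJ)/def2-SVP: the sum lay that near in eight of ten or more of the steps counted. Taken as it is, this step's barrier at B3LYP/def2-SVP misses the one at B3LYP-D3(BJ)/def2-SVP by 1.5 kcal/mol; with the median added it reads 32.4 kcal/mol and misses by 1.2 kcal/mol: within the allowance. The 53 steps counted include this step.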